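Let us start with the bonds. In `O=[C:7](O[CH:5]=[CH2:2])[O:3]O` two bonds have to be made and one has to go. C5-C7 forms, joining the inner vinyl carbon to the carbonyl carbon. C2-O3 forms, which hands the hydroperoxy group to the terminal methylene carbon. C7-O3 breaks, and with that the carbonyl carbon gives up the peroxy oxygen it carried. C5-C2, drawn double in the reactant, drops to a single bond. What we end with is `O=[C:7]1O[CH:5]1[CH2:2][O:3]O`. In that product C7, C5 and the ester oxygen between them make a three-membered ring, with the hydroperoxymethyl group hanging on C5.

Now we look at the atoms that do the work. At the saddle point the reacting atoms C7, C5, C2 and O3 form a ring of four atoms. The peroxy oxygen passes from one carbon to another while the carbonyl carbon swings over to C5.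

Two questions are open on our board. How high is the barrier for such a step? And how does the number differ when we keep the geometries and change only the level?

Here we fix our convention: the level is B3LYP-D3(BJ)/def2-SVP in the gas phase and the energies are given in electronic energy, unless something else is named; a barrier is counted from the minimum at the reactant end of the path.

For the climb itself, the calculation gives a barrier of 76.8 kcal/mol in electronic energy above the minimum at the reactant end of the path at B3LYP-D3(BJ)/def2-SVP in the gas phase. Across the whole step we write a 22.9 kcal/mol reaction energy in electronic energy between the minima at the two ends of the path at B3LYP-D3(BJ)/def2-SVP in the gas phase.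

We begin the tour with the nearest name, the same level without its dispersion term. On those structures we read a barrier of 76.8 kcal/mol in electronic energy above the minimum at the reactant end of the path at B3LYP/def2-SVP//B3LYP-D3(BJ)/def2-SVP in the gas phase. As for the shift, set against B3LYP-D3(BJ)/def2-SVP, B3LYP/def2-SVP//B3LYP-D3(BJ)/def2-SVP moves the barrier, counted from the minimum at the reactant end of the path, by 0.0 kcal/mol, which counts as about the same, both in electronic energy in the gas phase. For the step from end to end we note a 23.2 kcal/mol reaction energy in electronic energy between the minima at the two ends of the path at B3LYP/def2-SVP//B3LYP-D3(BJ)/def2-SVP in the gas phase.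

Next on the board is a level with another name and another basis set. Here the single points come to a barrier of 80.4 kcal/mol in electronic energy above the minimum at the reactant end of the path at M06-2X/def2-TZVP//B3LYP-D3(BJ)/def2-SVP in the gas phase. Set against B3LYP-D3(BJ)/def2-SVP, M06-2X/def2-TZVP//B3LYP-D3(BJ)/def2-SVP raises the barrier, counted from the minimum at the reactant end of the path, by 3.6 kcal/mol, both in electronic energy in the gas phase. Beside it stands a 22.0 kcal/mol reaction energy in electronic energy between the minima at the two ends of the path at M06-2X/def2-TZVP//B3LYP-D3(BJ)/def2-SVP in the gas phase.

One level remains on our list. What does it make of this four-atom saddle point? We find a barrier of 77.5 kcal/mol in electronic energy above the minimum at the reactant end of the path at ωB97M-V/def2-TZVP//B3LYP-D3(BJ)/def2-SVP in the gas phase. From minimum to minimum we write a 21.2 kcal/mol reaction energy in electronic energy between the minima at the two ends of the path at ωB97M-V/def2-TZVP//B3LYP-D3(BJ)/def2-SVP in the gas phase. And for the difference, set against B3LYP-D3(BJ)/def2-SVP, ωB97M-V/def2-TZVP//B3LYP-D3(BJ)/def2-SVP moves the barrier, counted from the minimum at the reactant end of the path, by 0.6 kcal/mol, which counts as about the same, both in electronic energy in the gas phase.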